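I start with what sits on the reacting atoms in `F[c:6]1nc[cH:2][n:9][n:5]1.COc1ccc(C[C:4]#[CH:7])cc1>>COc1ccc(C[c:4]2[cH:2]cn[c:6](F)[cH:7]2)cc1.[N:9]#[N:5]`. C6 carries the fluorine and is bonded to N5. C2 carries a hydrogen and is bonded to N9. N5 and N9 are neighbours in a six-membered ring that holds three nitrogens. In the other molecule, C7 is the terminal alkyne carbon with its hydrogen. C4 carries the methylene group that links it to the methoxyphenyl ring. Now the bonds. C6-C7 forms and C2-C4 forms. C6-N5 breaks and N9-C2 breaks. N5 and N9 leave as dinitrogen. A six-membered ring with one nitrogen remains, with the fluorine on C6 and the methylene group on C4.

As drawn, from left to right, this step is a Diels-Alder reaction of a triazine or pyridazine with an alkyne in which dinitrogen leaves in the same kinetic step. From the saddle point the path followed at this level leads down to the aromatic ring and dinitrogen; at the bicyclic adduct's geometry, far below the saddle point, it crosses a nearly flat shelf, falling only a little, without stopping at a minimum: on this path cycloaddition and loss of dinitrogen are one step.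

I commit to that step and turn to the energies. How high is its saddle point? And how far does that number differ from level to level? The saddle point and the minima on both sides were optimised at B3LYP-D3(BJ)/def2-SVP. Every other level I take up is a single point on those geometries. Unless the sentence names something else, read every energy as electronic energy at B3LYP-D3(BJ)/def2-SVP in the gas phase and every barrier as measured from the separated molecules. The calculation finds a barrier that comes to 16.7 kcal/mol in electronic energy above the separated molecules at B3LYP-D3(BJ)/def2-SVP in the gas phase. For the whole step I write down a reaction energy that comes to -100.7 kcal/mol in electronic energy between the separate, relaxed molecules of the two sides at B3LYP-D3(BJ)/def2-SVP in the gas phase.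

Next question: what does this same saddle point give with the dispersion term left out? I note a barrier that comes to 27.1 kcal/mol in electronic energy above the separated molecules at B3LYP/def2-SVP//B3LYP-D3(BJ)/def2-SVP in the gas phase. The whole step comes to a reaction energy that comes to -97.1 kcal/mol in electronic energy between the separate, relaxed molecules of the two sides at B3LYP/def2-SVP//B3LYP-D3(BJ)/def2-SVP in the gas phase. At B3LYP-D3(BJ)/def2-SVP, in electronic energy, the D3(BJ) dispersion term lowers the barrier, counted from the separated molecules, by 10.4 kcal/mol.

One level remains, with another functional and another basis set. What does it give on these structures? The saddle point carries a barrier that comes to 20.6 kcal/mol in electronic energy above the separated molecules at ωB97M-V/def2-TZVP//B3LYP-D3(BJ)/def2-SVP in the gas phase. The whole step comes to a reaction energy that comes to -102.5 kcal/mol in electronic energy between the separate, relaxed molecules of the two sides at ωB97M-V/def2-TZVP//B3LYP-D3(BJ)/def2-SVP in the gas phase. Set against B3LYP-D3(BJ)/def2-SVP, ωB97M-V/def2-TZVP//B3LYP-D3(BJ)/def2-SVP raises the barrier, counted from the separated molecules, by 3.9 kcal/mol; both barriers are in electronic energy in the gas phase.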